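`[C-:4]#[O+:2].CC(C)[C:5](=O)[NH2:6]`

An isopropyl group and a carbonyl oxygen sit on C5, the amide carbon of isobutyramide, with N6 and its two hydrogens as the third neighbour, and carbon monoxide brings C4 with O2 as its one neighbour: `[C-:4]#[O+:2].CC(C)[C:5](=O)[NH2:6]>>CC(C)[C:5](=O)[C:4](=[O:2])[NH2:6]`. In this step, as in every member of its class, a carbon-carbon bond forms, a carbon-nitrogen bond forms, a carbon-nitrogen bond breaks and a carbon-oxygen triple bond becomes a double bond; the members are steps that start from two molecules, all from a public data set and recomputed here. The sorting looks at the changing bonds and at which of them share an atom, at nothing beyond in the molecules; the members hold up to 10 non-hydrogen atoms. Carbon monoxide, `[C-:4]#[O+:2]`, is a two-atom molecule with a triple bond between C4 and O2, a formal minus charge on C4 and a formal plus charge on O2. Isobutyramide, `CC(C)[C:5]([NH2:6])=O`, is a neutral primary amide, and its C5-N6 bond is the one that breaks. C4 ends up between the two atoms that this bond held together: C5-C4 forms and C4-N6 forms in the same step. The bond between C4 and O2 is drawn as a double bond on the product side, and the formal charges of the reactant are absent there. What is new in the product, `CC(C)[C:5](=O)[C:4]([NH2:6])=[O:2]`, is a pair of adjacent carbonyl carbons: C5 is now a ketone carbon that bears the isopropyl group, its oxygen and C4, and C4 is now an amide carbon that bears O2, C5 and N6. Counted from the separated molecules: electronic energies, gas phase, geometries from B3LYP-D3(BJ)/def2-SVP throughout. The barrier of this step: 58.6 kcal/mol at B3LYP/def2-SVP; 55.5 kcal/mol at B3LYP-D3(BJ)/def2-SVP; the move, -3.1 kcal/mol. Over 68 steps of the class, computed alike, that change has a median of -3.4 kcal/mol; its middle eight tenths run from -4.0 kcal/mol to -2.9 kcal/mol: this step lies inside that span. To estimate the barrier at B3LYP-D3(BJ)/def2-SVP of a next step computed alike, take its barrier at B3LYP/def2-SVP, add the median of the class and keep 0.6 kcal/mol as allowance; eight of ten or more of the counted steps lay inside. Two distances for this step: 3.1 kcal/mol between its barriers at B3LYP/def2-SVP and at B3LYP-D3(BJ)/def2-SVP as they stand, 0.3 kcal/mol once the median is added (55.2 kcal/mol): the latter is within the allowance. This step is one of the 68 steps counted.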